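A student asks: when this ylide meets the aryl alkyne, which carbon bonds to which, and how high is each barrier?

Good question. Let us take it in order, the way you would at a desk: first the drawings, then the new bonds, then the energies. One partner is the nitrile ylide `[CH:5]#[N+:8][CH2-:2]`. Its three heavy atoms lie in a row. C5 carries one hydrogen and a triple bond to N8, N8 is drawn with a plus sign, and C2 is a methylene end drawn with a minus sign. Hydrogens and N8 are all that sit on C5 and C2. The other partner is `Fc1cccc([C:7]#[CH:1])c1`. C1 is the terminal alkyne carbon and bears one hydrogen. C7 bears the benzene ring, and the fluorine sits on that ring meta to C7. One alkyne carbon has a hydrogen on it; the other has the aryl group.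

Now put your finger on C2 and ask which alkyne carbon it reaches. If C2 goes to C7, C5 has to go to C1. If C2 goes to C1, C5 has to go to C7. Both paths start from the same two molecules and make two new bonds each; what differs is the pairing. On path 1, C5-C1 forms and C2-C7 forms: `[CH:5]#[N+:8][CH2-:2].Fc1cccc([C:7]#[CH:1])c1>>Fc1cccc([C:7]2=[CH:1][CH:5]=[N:8][CH2:2]2)c1`. The product is `Fc1cccc([C:7]2=[CH:1][CH:5]=[N:8][CH2:2]2)c1`, and its ring runs C7, C1, C5, N8, C2 and back to C7. On path 2, C5-C7 forms and C2-C1 forms: `[CH:5]#[N+:8][CH2-:2].Fc1cccc([C:7]#[CH:1])c1>>Fc1cccc([C:7]2=[CH:1][CH2:2][N:8]=[CH:5]2)c1`. The product is `Fc1cccc([C:7]2=[CH:1][CH2:2][N:8]=[CH:5]2)c1`, and its ring runs C7, C1, C2, N8, C5 and back to C7. Either way the drawn product has a five-membered ring with one nitrogen in it. In both products C1 and C7 are joined by a double bond, and the ring holds a carbon-nitrogen double bond at C5.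

Next comes what one might say from the structures alone. The forecaster reasoned that C2 would be the nucleophilic end of the dipole, probably mistakenly, since in a simple nitrile ylide that end is usually the nitrile carbon, here C5. It reasoned that the filled orbital of the dipole would meet the empty orbital of the alkyne. The forecaster thought that this empty orbital would have its larger lobe on C1. On path 2 one would expect C2 to reach the open terminal carbon C1 and C5 to close onto C7. On path 1 C2 would have to approach C7 right next to the ring and, on the forecaster's premise, with the orbital coefficients mismatched. The forecaster expected that path 2 would have the lower barrier.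

Energies are given in electronic energy at ωB97M-V/def2-TZVP//B3LYP-D3(BJ)/def2-SVP in the gas phase, unless something else is named, and a barrier is counted from the separated molecules. On the barriers in the calculation, the blind forecast that path 2 would have the lower barrier does not hold: the barrier in electronic energy above the separated molecules at ωB97M-V/def2-TZVP//B3LYP-D3(BJ)/def2-SVP in the gas phase on path 2, 8.8 kcal/mol, and that on path 1, 8.3 kcal/mol, are about the same. Set side by side, the barrier in electronic energy above the separated molecules at ωB97M-V/def2-TZVP//B3LYP-D3(BJ)/def2-SVP in the gas phase of path 1 and that of path 2 lie 0.5 kcal/mol apart, which counts as about the same. For the choice between the two, path 1 and path 2 lie too close to name a winner.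

What do the two transition states look like, and where do they part? Two terms need pinning down. By bond order is meant the Wiberg bond order in the IAO basis, by charge the IAO charge, at B3LYP-D3(BJ)/def2-SVP. As to their place along the path, the transition state is early in both paths. Next, take the two forming bonds and the ylide carbons C5 and C2. The two paths are about the same in the mean share of their change in bond order that the two forming bonds have made, the charge on C5, the charge on C2 and the synchronicity, all at the transition state.

The alkyne carbons remain. C1 and C7 swap partners between the paths. Keep the labels in view. On path 1, C1 is the partner of C5 and C7 the partner of C2. That transition state has C1 with a charge of -0.21 e at the transition state of path 1 and C7 with a charge of -0.08 e. On path 2, C1 is the partner of C2 and C7 the partner of C5. The optimised structure there has C1 with a charge of -0.24 e at the transition state of path 2 and C7 with a charge of -0.04 e.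

Then the products. The reaction energy in electronic energy between the separate, relaxed molecules of the two sides at ωB97M-V/def2-TZVP//B3LYP-D3(BJ)/def2-SVP in the gas phase on path 2, -95.2 kcal/mol, and that on path 1, -96.1 kcal/mol, are about the same. Last comes a second pair of barriers: the barrier in electronic energy above the separated molecules at B3LYP-D3(BJ)/def2-SVP in the gas phase on path 1, 5.4 kcal/mol, is lower than that on path 2, 6.6 kcal/mol.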